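The step is drawn as `COC(=O)C[C:7]1=[CH:5][CH:1]=[CH:9][C@:3]1(C)[C:4](=O)OC>>COC(=O)C[C:7]1=[C:3](C)[C@@H:9]([C:4](=O)OC)[CH:1]=[CH:5]1`. The ring has five atoms. C3 carries a methyl group and, through C4, an ester group, and its two ring neighbours are C7 and C9. C4-C3 breaks and C4-C9 forms. The ester group moves from C3 to C9, and the methyl group stays on C3. In the same step C3-C7 and C1-C5 rise to double bonds, and C9-C1 and C5-C7 drop to single bonds. C7 bears a (methoxycarbonyl)methyl group in this member. The second member, `CO[C:4](=O)[C@:3]1(C)[CH:9]=[CH:1][CH:5]=[C:7]1OC>>CO[C:4](=O)[C@H:9]1[C:3](C)=[C:7](OC)[CH:5]=[CH:1]1`, has a methoxy group at that position. The changed group stands next to C3, the atom that loses a bond.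

The forecaster judged that C7 would carry little of the delocalised density at the transition state. A methoxy group on C7 should give the transition state little direct help. The forecaster reasoned that this group would conjugate strongly with the diene in the reactant. Part of that stabilisation should be lost as the diene reorganises, and that loss should raise the barrier slightly. The forecaster mistook the (methoxycarbonyl)methyl arm, which is weakly electron-withdrawing by induction, for a weak inductive donor, and judged that it would specially stabilise neither the reactant nor the transition state. The forecaster expected the (methoxycarbonyl)methyl member to have the lower barrier, and it guessed a figure for the gap.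

Unless the sentence names something else, read every energy as electronic energy at ωB97M-V/def2-TZVP on geometries from B3LYP-D3(BJ)/def2-SVP in the gas phase and every barrier as measured from the reactant at its lowest located minimum. The blind forecast that the (methoxycarbonyl)methyl member would have the lower barrier holds: the barrier in electronic energy above the reactant at its lowest located minimum at ωB97M-V/def2-TZVP//B3LYP-D3(BJ)/def2-SVP in the gas phase for the (methoxycarbonyl)methyl member, 29.9 kcal/mol, is lower than that for the methoxy member, 33.0 kcal/mol. As for the size of the difference, the blind forecast of 1.5 kcal/mol for the gap by which the (methoxycarbonyl)methyl member would lie below the other, both barriers taken in electronic energy above the reactant at its lowest located minimum at ωB97M-V/def2-TZVP//B3LYP-D3(BJ)/def2-SVP in the gas phase, came out 1.6 kcal/mol too small, which counts as a hit. The barrier in electronic energy above the reactant at its lowest located minimum at ωB97M-V/def2-TZVP//B3LYP-D3(BJ)/def2-SVP in the gas phase of the (methoxycarbonyl)methyl member lies 3.1 kcal/mol below that of the methoxy member.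

The transition states come next. C4-C3 is the bond at the ring atom beside the changed group, and C4-C9 is the bond that closes at C9. The bond orders are of Wiberg's kind, in the IAO basis, at B3LYP-D3(BJ)/def2-SVP. The transition state is central in both members. Bond by bond, the two members are about the same in the mean share of their change in bond order that the two forming and breaking bonds have made, the share of its change in bond order that C4-C9 has made, the share of its change in bond order that C4-C3 has made and the synchronicity, all at the transition state. At the transition state of the methoxy member, C4-C9 and C4-C3 are about equally far along.

Each product has the methyl group on C3, now doubly bonded to C7, and the ester group on C9. Between the two ends of the step, the reaction energy in electronic energy between the reactant and the product, each at its lowest located minimum at ωB97M-V/def2-TZVP//B3LYP-D3(BJ)/def2-SVP in the gas phase for the methoxy member, 0.9 kcal/mol, is higher than that for the (methoxycarbonyl)methyl member, -0.7 kcal/mol. For comparison, the barrier in electronic energy above the reactant at its lowest located minimum at B3LYP-D3(BJ)/def2-SVP in the gas phase for the (methoxycarbonyl)methyl member, 28.6 kcal/mol, is lower than that for the methoxy member, 30.3 kcal/mol.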